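`O=C(c1cccc([C:6]#[N+:1][S-:3])c1)C(F)(F)F.[CH:7]#[CH:9]`

C6 carries a benzene ring, and on that ring, meta to C6, stands a ketone whose carbonyl carbon bears a trifluoromethyl group. N1 lies between C6 and S3 and has no other neighbour, and S3 sits at the end of that chain. C7 and C9 each carry one hydrogen. The step as drawn is `O=C(c1cccc([C:6]#[N+:1][S-:3])c1)C(F)(F)F.[CH:7]#[CH:9]>>O=C(c1cccc(-[c:6]2[n:1][s:3][cH:9][cH:7]2)c1)C(F)(F)F`.

The step drawn here, read from left to right, is a 1,3-dipolar cycloaddition of a nitrile sulfide to an alkyne.

Two molecules stand on the left. One is the nitrile sulfide, a chain of C6, N1 and S3 hanging from the aryl ring, with a triple bond drawn between C6 and N1, a formal positive charge on N1 and a formal negative charge on S3. The other is acetylene, which is only C7 and C9, joined by a triple bond, with their two hydrogens. One molecule stands on the right, an isothiazole with the aryl ring on its carbon next to nitrogen, and it is drawn with no formal charges. The new ring has five atoms. Starting at C6, the ring runs through N1, S3, C9 and C7.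

Two bonds form. C6-C7 is a new bond, from the carbon that holds the aryl ring to one acetylene carbon. S3-C9 is a new bond, from the sulfur to the other acetylene carbon. The two ends of acetylene are alike as drawn, and swapping the labels C7 and C9 gives the same product. C6-N1 and C7-C9, drawn triple on the left, are drawn as ring bonds on the right.

The two levels differ in how the energy is computed, not in the structures: the geometries are those of B3LYP-D3(BJ)/def2-SVP; the comparison is of electronic energies in the gas phase; a reaction energy is the difference between the separate, relaxed molecules of the two sides. This step's reaction energy is -85.2 kcal/mol at M06-2X/def2-TZVP and -91.1 kcal/mol at ωB97M-V/def2-TZVP, a shift of -5.9 kcal/mol. Over 396 counted steps of this class, the median shift is -6.8 kcal/mol and eight of ten fall between -7.8 kcal/mol and -5.9 kcal/mol; among those counted, this step lies at the upper end of that span. For a further step of this class, the class's rule gives that step's reaction energy at ωB97M-V/def2-TZVP as the one at M06-2X/def2-TZVP less 6.8 kcal/mol, with a margin of 1.0 kcal/mol, as far as that span reaches from the median; what the margin covers is the shift's spread among the counted steps, not the error of either level. This step by the rule: -85.2 kcal/mol less 6.8 kcal/mol comes to -92.0 kcal/mol, against -91.1 kcal/mol at ωB97M-V/def2-TZVP, a gap of 0.9 kcal/mol, inside the margin.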